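Start with the ring of five reacting atoms in which the bonds change at the transition state of this step: `[CH2:7]=[N+:8]=[N-:5].CC[C:4](C)=[CH2:1]>>CC[C@@:4]1(C)[CH2:7][N:8]=[N:5][CH2:1]1`. Which atoms are they? Three come from the diazo partner `[CH2:7]=[N+:8]=[N-:5]`: the methylene carbon C7, the middle nitrogen N8 with its formal plus charge, and the terminal nitrogen N5 with its formal minus charge. Two come from the alkene `CC[C:4](C)=[CH2:1]`: C4, which bears a methyl and an ethyl group, and the methylene end C1.

How do you walk round that ring? Go from C7 to N8, then to N5, then to C1, then to C4, and one further link takes you home to C7. Which of those links are new? C7-C4 forms and N5-C1 forms, so two bonds form, one between two carbons and one between nitrogen and carbon. Look at how the ends pair up: the methylene carbon C7 meets the substituted carbon C4, and the terminal nitrogen N5 meets the methylene end C1.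

What happens to the double bonds you see drawn? C7-N8 drops to a single bond, and C4-C1 drops to a single bond. N8-N5 is drawn double in `C=[N+]=[N-]` and double in `CC[C:4]1(C)[CH2:7][N:8]=[N:5][CH2:1]1`. Does anything leave? No: no bond breaks as drawn, and the methyl and ethyl groups stay on C4.

What do you get? Neither partner contains a ring as drawn, and the product `CC[C@@:4]1(C)[CH2:7][N:8]=[N:5][CH2:1]1` contains a ring of five atoms. In that product C4 has four carbon neighbours: C7, C1, the methyl carbon and the ethyl group's carbon. C7 is bonded to N8, C1 is bonded to N5, and the two nitrogens carry no formal charge.

Each number in a solvent rests on single points at the gas-phase geometries, in electronic energy at B3LYP-D3(BJ)/def2-SVP, and is set against the gas phase; the barrier is counted from the complex of the two partners; up to 0.5 kcal/mol counts as about the same. The calculation gives this step a barrier of 20.2 kcal/mol in the gas phase. The conductor-like model raises the barrier by 0.1 kcal/mol in acetonitrile and raises it by 0.1 kcal/mol in toluene: both count as about the same as in the gas phase. SMD lowers the barrier by 0.5 kcal/mol in acetonitrile and lowers it by 0.3 kcal/mol in toluene: both count as about the same as in the gas phase. Between the conductor-like model and SMD the barrier differs most for acetonitrile: by 0.6 kcal/mol, SMD's being the lower. By charge is meant the IAO charge. The labelled atoms are C7, N8 and N5 of the diazo partner and C4 and C1 of the alkene; at them C7-C4 and N5-C1 form, and C7-N8 and C4-C1 drop to single bonds. At the transition state the labelled atoms bear 0.32 e less charge, signs aside, than at the reactant end of the path. Take the 7,221 steps computed alike whose labelled atoms bear over 0.10 e less charge, signs aside, at the transition state: in every 100 of them acetonitrile in the conductor-like model lowers the barrier in 31, leaves it about the same in 37 and raises it in 32; this step is among the 37 with about the same barrier; in SMD acetonitrile leaves this step's barrier about the same.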